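`COC(=O)c1ccc(-[n:9]2[n:5][c:1](C)[o:8][c:6]2=O)cc1`

The drawn ring carries three groups: a methyl group on C1, a carbonyl oxygen on C6 and a benzene ring on N9, and that benzene ring holds a methyl ester para to N9: `COC(=O)c1ccc(-[n:9]2[n:5][c:1](C)[o:8][c:6]2=O)cc1>>COC(=O)c1ccc([N-:9][N+:5]#[C:1]C)cc1.O=[C:6]=[O:8]`. The step drawn here, read from left to right, is a loss of carbon dioxide from a 1,3,4-oxadiazol-2(3H)-one to a nitrile imine. The reactant's ring has five members, N9, N5, C1, O8 and C6, in that order round the ring, and none of them carries a hydrogen. Two bonds break, C1-O8 and N9-C6, and these two flank the C6-O8 link, so the ring comes apart into two fragments. One fragment holds C6, O8 and the carbonyl oxygen: C6-O8, drawn single in the ring, rises to a double bond, and the fragment is carbon dioxide, with C6 double-bonded to both oxygens. The other fragment is an open chain running from C1 through N5 to N9. C1-N5, drawn double in the ring, rises to a triple bond in that chain. The reactant is drawn with no formal charges, while the chain is drawn with a formal plus charge on N5 and a formal minus charge on N9. In the chain, C1 is bonded to N5 and its methyl group alone, and N9 to N5 and the benzene ring alone. Every barrier here is an electronic energy at B3LYP-D3(BJ)/def2-SVP; each barrier stands above the reactant at its lowest located minimum; a solvent model enters by single points alone, on the geometries optimised in the gas phase. In the gas phase this step's barrier is 53.5 kcal/mol; in a conductor-like polarizable continuum model of toluene it is 51.3 kcal/mol, and the shift is -2.2 kcal/mol. Among the steps counted for the class, 111 in all, eight of ten shifts lie from -2.8 kcal/mol to -1.4 kcal/mol, around a median of -2.1 kcal/mol; this step, itself counted, lies within that span. If a further step of this class is in question, take 2.1 kcal/mol off its barrier in the gas phase to estimate the one in the conductor-like model of toluene; the margin that goes with the estimate is 0.7 kcal/mol, the farthest that the span runs from its median; what the margin covers is the shift's spread among the counted steps, not a model's error. On the present step 53.5 kcal/mol less 2.1 kcal/mol comes out at 51.4 kcal/mol; the barrier computed in the conductor-like model of toluene is 51.3 kcal/mol, so that 0.1 kcal/mol lies between the two, inside the margin; with nothing taken off the gap would be 2.2 kcal/mol.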